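Read the structures as drawn: `C1CC(CCC1)[C@@H]1c2ccccc2CC[N:7]1CCC(NO)=O.[CH3:3][Br:1]>>O=C(CC[N@@+:7]1([CH3:3])CCc2ccccc2[C@H]1C1CCCCC1)NO.[Br-:1]`. In the substrate N7 bears three carbon groups: a ring methylene, a ring carbon carrying the cyclohexyl group, and a chain of two methylene groups capped by the hydroxyamide group. That ring has six atoms and is fused to a benzene ring. In the bromomethane C3 carries three hydrogens and Br1. In the products N7 bears four carbon groups and a formal positive charge, and Br1 is bromide. N7-C3 forms and C3-Br1 breaks.

What happens here is a displacement of halide from an alkyl halide by a tertiary amine.

How high is the barrier of this step, and how much does that height depend on the kind of energy and on the place the count begins?

For a first answer, gas-phase electronic energy is meant, measured from the separated molecules, save where noted. The origin of coordinates and energies is OrbMol v2 (a neural network potential). The calculation gives the step a barrier that comes to 24.7 kcal/mol in electronic energy above the separated molecules. The path started from a single initial conformer.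

What does the kind of energy change? In the treatment of low modes after Grimme, each vibration's entropy lies between that of a harmonic oscillator and that of a free rotor, the softer the vibration the closer to the rotor, while zero-point energy and enthalpy stay harmonic. On that treatment the step has a barrier that comes to 39.4 kcal/mol in free energy (1 atm, 298 K, Grimme's treatment of low modes) above the isolated molecules. The barrier from the separate molecules rises by 14.7 kcal/mol when free energy takes the place of electronic energy.

From where is the barrier counted? Two partners offer two answers: the separate molecules, or the minimum they form as a pair.

In electronic energy the step then has a barrier that comes to 31.2 kcal/mol in electronic energy above the complex of the two partners. Counting from the two partners' complex instead of the separated molecules puts 6.5 kcal/mol on the electronic barrier. In free energy the step has a barrier that comes to 33.5 kcal/mol in free energy above the complex of the two partners. The potential was built to copy ωB97M-V/def2-TZVPD.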